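`CC(C)(C)O/[C:11]([CH:3]=[CH2:8])=[CH:5]/[CH:9]=[CH:2]\[CH3:4]>>CC(C)(C)O[C:11](=[CH:3]/[CH3:8])/[CH:5]=[CH:9]\[CH:2]=[CH2:4]`

`CC(C)(C)/[C:11]([CH:3]=[CH2:8])=[CH:5]/[CH:9]=[CH:2]\[CH3:4]>>CC(C)(C)[C:11](=[CH:3]/[CH3:8])/[CH:5]=[CH:9]\[CH:2]=[CH2:4]`

Each of the two reactions drawn here, read from left to right, is a [1,7]-sigmatropic hydrogen shift.

The one change between the two structures is the group on C11: a tert-butoxy group, bound through its oxygen, in the tert-butoxy member, and a tert-butyl group, bound through its quaternary carbon, in the tert-butyl member. Everything else in the two molecules is drawn alike. Each is an open-chain triene of seven carbons in the row C8, C3, C11, C5, C9, C2, C4, with double bonds at C3-C8, C5-C11 and C2-C9; C8 is a methylene end, and C4 is a methyl end that carries H4. In both reactions H4 passes from one end of the chain to the other: H4-C4 breaks and H4-C8 forms. In the same step, C3-C8, C5-C11 and C2-C9 each drop to a single bond, while C11-C3, C9-C5 and C4-C2 each rise to a double bond. The changed group sits on neither atom of the breaking or forming bond. C11 lies next to C3, which is next to C8, and three carbons, C5, C9 and C2, separate it from C4. Each product is again a triene of seven carbons with the group on C11, now with a methyl end at C8 and a methylene end at C4.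

Two barriers that lie 1.0 kcal/mol or less apart count as too close to call; both kinds of energy are asked on one set of geometries, optimised at B3LYP-D3(BJ)/def2-SVP, with the harmonic frequencies from there; the level B3LYP-D3(BJ)/def2-SVP and the gas phase hold for every barrier here; the zero of both barriers is the reactant at its lowest located minimum; the free energies are for 298.15 K, each molecule taken as an ideal gas at 1 atm.

For the tert-butoxy member the barrier in electronic energy is 22.9 kcal/mol, for the tert-butyl member it is 21.7 kcal/mol; the gap is 1.2 kcal/mol, and the lower barrier is the tert-butyl member's.

The barriers in free energy are 22.2 kcal/mol for the tert-butoxy member and 21.5 kcal/mol for the tert-butyl member: 0.7 kcal/mol apart, and so too close to call.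

From electronic energy to free energy the tert-butoxy member's barrier moves by -0.7 kcal/mol and the tert-butyl member's by -0.2 kcal/mol: the gap (the tert-butyl member's barrier less the tert-butoxy member's) goes from -1.2 kcal/mol to -0.7 kcal/mol and so moves by 0.5 kcal/mol.

Taking the counted pairs of the class together, 164 pairs of 66 reactions, the sizes of the moves have these medians: 0.7 kcal/mol for a barrier, 0.3 kcal/mol for a gap; for eight of ten gaps the move is 0.7 kcal/mol or less; counted over the 102 pairs whose gap is called in electronic energy: the same order in free energy in 79, the other order in none, too close to call in 23; this pair is among those counted.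

As for a further pair of this class, the estimate of the gap in free energy is the gap in electronic energy, to within 0.7 kcal/mol in eight cases of ten; a barrier by itself moves by 0.7 kcal/mol in the median, at least twice as far as a gap (0.3 kcal/mol); the 0.7 kcal/mol comes from the spread of the gaps' moves and holds nothing of the error of the harmonic treatment.

For this pair the gap's move is 0.5 kcal/mol: within the 0.7 kcal/mol of eight in ten; the order of the two is called in electronic energy and too close to call in free energy.

How often such an estimate holds was counted on some computed cases of the class; for further cases it may hold less often.

On the same geometries the more reliable ωB97M-V/def2-TZVP gives electronic barriers of 28.4 kcal/mol for the tert-butoxy member and 28.9 kcal/mol for the tert-butyl member. By those values the two barriers are too close to rank.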